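The bonds I have to make in `Cl[C:2]#[N+:4][O-:3].CN(c1ccccc1)[C:6]#[N:1]>>CN(c1ccccc1)[c:6]1[o:3][n:4][c:2](Cl)[n:1]1` are C2-N1 and O3-C6. I find no bond that the drawing breaks outright. C2 carries the chlorine and is triple-bonded to N4, which holds O3. N4 has a formal plus charge and O3 a formal minus charge. C6 is triple-bonded to N1 and carries the nitrogen with the methyl and phenyl groups. Closing both new bonds joins C6, O3, N4, C2 and N1, so the product has a five-membered ring with the chlorine on C2. The step drawn here, read from left to right, is a 1,3-dipolar cycloaddition of a nitrile oxide to a cyano group.

I fix my structures now. The saddle point and the minima on both sides were optimised at B3LYP-D3(BJ)/def2-SVP, in gas phase. At the saddle point, the reacting atoms form a ring of five atoms. Every other level I use is a single point on those structures. Three things are open. How high is the barrier at each level? What is the reaction energy at each level? How far does each barrier lie from the one at the geometry's own level?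

Here the level is B3LYP-D3(BJ)/def2-SVP in the gas phase, energies are told in electronic energy and a barrier is measured from the separated molecules, save where something else is named. I start with the geometry's own level. The climb to the saddle point comes out as a barrier of 5.7 kcal/mol above the separated molecules, in electronic energy at B3LYP-D3(BJ)/def2-SVP in the gas phase. For the whole step I write down a -69.9 kcal/mol reaction energy between the separate, relaxed molecules of the two sides, in electronic energy at B3LYP-D3(BJ)/def2-SVP in the gas phase.

Now I change the basis set alone. This single point gives a barrier of 4.3 kcal/mol above the separated molecules, in electronic energy at B3LYP-D3(BJ)/6-31G(d)//B3LYP-D3(BJ)/def2-SVP in the gas phase. The step comes with a -74.1 kcal/mol reaction energy between the separate, relaxed molecules of the two sides, in electronic energy at B3LYP-D3(BJ)/6-31G(d)//B3LYP-D3(BJ)/def2-SVP in the gas phase. Going from B3LYP-D3(BJ)/def2-SVP to B3LYP-D3(BJ)/6-31G(d)//B3LYP-D3(BJ)/def2-SVP, in electronic energy in the gas phase, lowers the barrier, counted from the separated molecules, by 1.4 kcal/mol.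

I stay with that basis set and turn to the next level. The saddle point now stands at a barrier of 9.1 kcal/mol above the separated molecules, in electronic energy at B3LYP/6-31G(d)//B3LYP-D3(BJ)/def2-SVP in the gas phase. For the step I note a -69.6 kcal/mol reaction energy between the separate, relaxed molecules of the two sides, in electronic energy at B3LYP/6-31G(d)//B3LYP-D3(BJ)/def2-SVP in the gas phase. Going from B3LYP-D3(BJ)/def2-SVP to B3LYP/6-31G(d)//B3LYP-D3(BJ)/def2-SVP, in electronic energy in the gas phase, raises the barrier, counted from the separated molecules, by 3.4 kcal/mol.

One level remains, and it differs in both functional and basis set. The same structures give a barrier of 10.2 kcal/mol above the separated molecules, in electronic energy at M06-2X/6-311+G(d,p)//B3LYP-D3(BJ)/def2-SVP in the gas phase. The step carries a -73.5 kcal/mol reaction energy between the separate, relaxed molecules of the two sides, in electronic energy at M06-2X/6-311+G(d,p)//B3LYP-D3(BJ)/def2-SVP in the gas phase. Going from B3LYP-D3(BJ)/def2-SVP to M06-2X/6-311+G(d,p)//B3LYP-D3(BJ)/def2-SVP, in electronic energy in the gas phase, raises the barrier, counted from the separated molecules, by 4.5 kcal/mol.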